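Partner A is `[H]/[N:6]=[NH+:3]/[CH-:1]N`, which bears C1, N3 and N6, and partner B is `[OH2:9]`, which bears H9 and O9. In partner A the carbon C1 is drawn with a formal negative charge and bears an amino group; its neighbour N3 is drawn with a formal positive charge and is doubly bonded to the terminal nitrogen N6. Partner B offers an oxygen with two hydrogens, one of which is H9. The product has the former H9 on C1 and the hydroxyl oxygen on N6. The bond C1-H9 forms, the bond N6-O9 forms, and the bond O9-H9 breaks.

From the structures one would expect the proton to move before the oxygen commits itself. The forecaster mistakenly reasoned that the carbon terminus should be a very strong base, made stronger still by the amino group; in this azomethine imine the more basic end is the terminal nitrogen N6, towards which the amino group pushes electron density. It reasoned that the hydroxide left over would attack the terminal nitrogen only once the proton had gone over. The forecaster pictured a cyclic arrangement that would keep the oxygen away from the nitrogen at the saddle point, with the oxygen-hydrogen bond stretched but still short. On that mistaken view of the carbon, the forecaster assumed that a high-lying dipole and a favourable proton transfer should make the climb from the complex an easy one.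

What does the optimised saddle point look like? It has C1-H9 at 1.27 Å and N6-O9 at 2.32 Å and O9-H9 at 1.42 Å at the transition state. For the breaking bond, the forecast of 1.25 Å for O9-H9 is 0.17 Å shorter than the calculated value. The forecast of 2.00 Å for N6-O9 is 0.32 Å shorter than the calculated value.

How far has each bond come? A convention is needed here: by bond order is meant the Wiberg bond order in the IAO basis, by charge the IAO charge, at B3LYP-D3(BJ)/def2-SVP. On this scale O9-H9 has covered 62% of the way to its product bond order at the transition state, and C1-H9 has covered 62% of the way to its product bond order. For the bond to nitrogen, N6-O9 has covered 31% of the way to its product bond order. As to which of the two events of partner B is further on, the blind forecast that O9-H9 would be further along than N6-O9 at the transition state holds: at the transition state, O9-H9 is further along than N6-O9. The motion over the saddle point belongs to a single imaginary frequency of 1280i cm-1. Within that mode, of the stretching of the three forming and breaking bonds in the imaginary mode, O9-H9 makes up 59%, and of the stretching of the three forming and breaking bonds in the imaginary mode, N6-O9 makes up 0%.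

Which partner gives electrons? In the calculation partner A has given up 0.19 e of charge at the transition state. The atom to look at is N6, which carries a charge of -0.60 e on N6 at the reactant end of the path and a charge of -0.26 e on N6 at the transition state.

How high is the climb? A word on the energies: unless something else is named, an energy here is an electronic energy at M06-2X/def2-TZVP on geometries from B3LYP-D3(BJ)/def2-SVP in the gas phase, and a barrier is counted from the complex of the two partners. The step has a barrier of 64.2 kcal/mol in electronic energy above the complex of the two partners at M06-2X/def2-TZVP//B3LYP-D3(BJ)/def2-SVP in the gas phase. Regarding that height, the blind forecast of 14.0 kcal/mol for the barrier in electronic energy above the complex of the two partners at M06-2X/def2-TZVP//B3LYP-D3(BJ)/def2-SVP in the gas phase lies 50.2 kcal/mol under the calculated value. The path ends with a 12.4 kcal/mol reaction energy in electronic energy between the minima at the two ends of the path at M06-2X/def2-TZVP//B3LYP-D3(BJ)/def2-SVP in the gas phase.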